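The case discussed here is the step `CCC[N+:6](=[CH2:1])[B-:5](F)(F)[CH2:2]/[CH:7]=[CH:9]/C>>CCC[N:6]([CH2:1][C@H:9](C)[CH:7]=[CH2:2])[B:5](F)F`. The groups on the reacting atoms can be read off the left-hand side. N6 bears a propyl group, holds the methylene carbon C1 by a double bond, is bonded to B5, and carries the formal positive charge. B5 bears two fluorine atoms, is bonded to C2, and carries the formal negative charge. C2 is a methylene carbon joined to C7; C7 is joined to C9 by a double bond, and C9 bears a methyl group. On the right-hand side, C1 is bonded to C9, which still bears its methyl group and now holds C7 by a single bond, and C7 and C2 share the double bond at the end of the chain. The propyl group stays on N6, the two fluorine atoms stay on B5, N6 and B5 remain bonded, and neither atom carries a formal charge.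

The step drawn here, read from left to right, is a transfer of the allyl group from boron to the imine carbon within the adduct of an allylborane with an imine, over a ring of six, giving an aminoborane.

In the drawing, C9-C1 forms and C2-B5 breaks. C7-C2 rises to a double bond, C9-C7 drops to a single bond, and N6-C1 drops to a single bond. Going round the ring, the atoms are C1, N6, B5, C2, C7 and C9. In the calculation, the transition state holds these reacting atoms in a ring of six atoms, a chair.

What the drawings leave open concerns energies and bond lengths along the path. The setting, unless another is named: electronic energy, B3LYP-D3(BJ)/def2-SVP, the gas phase, with a barrier measured from the minimum at the reactant end of the path. Charges are IAO charges and bond orders are Wiberg bond orders in the IAO basis.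

The two bonds to read along the path are C9-C1 and C2-B5. The point at 26% of the stretch of the path in which the bonds change has an electronic energy at B3LYP-D3(BJ)/def2-SVP in the gas phase of 4.0 kcal/mol above the minimum at the reactant end of the path, with 2.33 Å for C9-C1 (bond order 0.22), 1.71 Å for C2-B5 (0.73).

Where does the transition state lie? The transition state comes at 43% of the stretch of the path in which the bonds change. How does its position read on the bond orders? Early or late is judged here by the bond orders: on average the two forming and breaking bonds have come 38% of their way at the transition state (early under 40%, late over 60%), which makes it early; the place on the way, in per cent of the stretch, is a second measure. How high is it? The calculation gives a 5.9 kcal/mol barrier at B3LYP-D3(BJ)/def2-SVP in the gas phase, in electronic energy, above the minimum at the reactant end of the path, set beside an 8.6 kcal/mol barrier at ωB97M-V/def2-TZVP//B3LYP-D3(BJ)/def2-SVP in the gas phase, in electronic energy, above the minimum at the reactant end of the path. The path runs in one stage.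

How do C9-C1 and C2-B5 stand past the transition state? The point at 73% of the stretch of the path in which the bonds change has an electronic energy at B3LYP-D3(BJ)/def2-SVP in the gas phase of 7.0 kcal/mol below the minimum at the reactant end of the path, with 1.66 Å for C9-C1 (bond order 0.87), 2.15 Å for C2-B5 (0.22). The path goes on beyond the point at 73% of that stretch: the energy there is still 14.0 kcal/mol above the minimum at the product end of the path. The step as drawn has a -21.0 kcal/mol reaction energy at B3LYP-D3(BJ)/def2-SVP in the gas phase, in electronic energy, between the minima at the two ends of the path.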